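Question: for the addition of an azide to an enamide, how high is the barrier, how long are the two forming bonds at the saddle point, and where along the path does the saddle point lie?

On seeing the structures, the forecaster thought of a cycloaddition that would close the ring in a single transition state. The reaction is `N#CC[N:2]=[N+:7]=[N-:9].CC(=O)N[CH:8]=[CH2:1]>>CC(=O)N[C@H:8]1[N:2](CC#N)[N:7]=[N:9][CH2:1]1`. As for the names, partner A is `N#CC[N:2]=[N+:7]=[N-:9]`, which bears N2, N7 and N9, and partner B is `[CH2:1]=[CH:8]NC(C)=O`, which bears C1 and C8. As drawn, N2 carries the cyanomethyl group and N9 is the free end of the azide. C8 carries the acetamido nitrogen and C1 is the methylene end of the alkene. N2-C8 forms and N9-C1 forms, and the product contains a ring of five atoms.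

The forecaster reasoned that the acetamido nitrogen pushes electron density into the alkene and gathers it on C1. C1 was therefore expected to be the nucleophilic end, and C8 was expected to carry developing positive character that the amide nitrogen could stabilise. The forecaster argued that the cyanomethyl group pulls density out of the azide and brings down its empty orbital, so that the azide would act as the electrophile. N9 was thought to be the site that would most readily accept electrons from a nucleophilic carbon. The forecaster concluded that N9-C1 would be the shorter contact at the saddle point and that N2-C8 would be the longer one. The two substituents meeting at the N2-C8 end were expected to add to that length.

For the barrier, the forecaster assumed that the pairing of the two substituents would narrow the frontier gap and pull the barrier down somewhat. It reasoned that the enamide should be a weaker donor than a free amine, and that the loss of entropy would already be paid in the complex. The forecaster pictured one bond as partly made in distance terms and the other as scarcely started. The azide was expected to be close to linear still, and the alkene carbons were expected to be only partly pyramidalised. The forecaster judged that the transition state would therefore be central.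

Now the calculation, beginning with geometry. At the saddle point the reacting atoms form a ring of five atoms, and the vibrational analysis has a single imaginary frequency of 363i cm-1. The optimised structure has N2-C8 measuring 2.25 Å at the transition state. The forecast of 2.40 Å for N2-C8 came out 0.15 Å too long, which counts as a hit. At the other end of the ring the calculation finds N9-C1 measuring 2.07 Å. For this contact, the forecast of 2.10 Å for N9-C1 came out 0.03 Å too long, which counts as a hit.

The orbitals of the two molecules come next: the gap from the HOMO of partner A to the LUMO of partner B at B3LYP-D3(BJ)/def2-SVP, 7.6 eV, is larger than the gap from the HOMO of partner B to the LUMO of partner A at B3LYP-D3(BJ)/def2-SVP, 4.7 eV. The flow of charge goes with this, and here by bond order is meant the Wiberg bond order in the IAO basis, by charge the IAO charge, at B3LYP-D3(BJ)/def2-SVP. At the saddle point partner A has taken up 0.16 e of charge at the transition state.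

The question of the energy needs a convention: the level is B3LYP-D3(BJ)/def2-TZVP//B3LYP-D3(BJ)/def2-SVP in the gas phase and the energies are given in electronic energy, unless something else is named; a barrier is counted from the complex of the two partners. Splitting the climb into its parts, the 23.5 kcal/mol of electronic energy to distort partner A, the 6.4 kcal/mol of electronic energy to distort partner B and the electronic interaction energy of -23.9 kcal/mol between them add up to the barrier of 6.0 kcal/mol in electronic energy above the separated molecules at B3LYP-D3(BJ)/def2-SVP in the gas phase. Counted from the complex, the climb comes out as a barrier of 18.9 kcal/mol in electronic energy above the complex of the two partners at B3LYP-D3(BJ)/def2-TZVP//B3LYP-D3(BJ)/def2-SVP in the gas phase. The blind forecast of 19.0 kcal/mol for the barrier in electronic energy above the complex of the two partners at B3LYP-D3(BJ)/def2-TZVP//B3LYP-D3(BJ)/def2-SVP in the gas phase came out 0.1 kcal/mol too high, which counts as a hit. Beyond the saddle point the ring closes with a -17.2 kcal/mol reaction energy in electronic energy between the minima at the two ends of the path at B3LYP-D3(BJ)/def2-TZVP//B3LYP-D3(BJ)/def2-SVP in the gas phase.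

What remains is the place of the saddle point on the path, read from the bond orders. In these terms N2-C8 stands at 27% of its change in bond order at the transition state, and N9-C1 stands at 41% of its change in bond order. On average the two forming bonds stand at 34% of their change in bond order. On the position, the blind forecast that the transition state would be central does not hold: the transition state is early. For steps of this kind the more reliable ωB97M-V/def2-TZVP puts the reaction energy about 11 kcal/mol lower than B3LYP-D3(BJ)/def2-TZVP does, which would make it about -28 kcal/mol for this step. ωB97M-V/def2-TZVP also gives this step a barrier of 21.4 kcal/mol above the complex of the two partners.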